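The forecaster thought first of how reactive the left-hand molecule looked. The step as drawn is `[CH:1]#[N+:2][CH2-:4].COc1ccccc1[C:7]#[C:8]C>>COc1ccccc1[C:7]1=[C:8](C)[CH:1]=[N:2][CH2:4]1`. As drawn, from left to right, this step is a 1,3-dipolar cycloaddition of a nitrile ylide to an alkyne. Partner A is `[CH:1]#[N+:2][CH2-:4]`, which bears C1, N2 and C4, and partner B is `C[C:8]#[C:7]c1ccccc1OC`, which bears C7 and C8.

On the page, the chain C1, N2, C4 has a positive charge on N2 and a negative charge on C4, and C1 carries one hydrogen. In partner B, C7 bears the benzene ring with its ortho methoxy group, and C8 bears the methyl group. Two bonds form, C1-C8 and C4-C7. The product has a five-membered ring.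

The forecaster pictured the negative charge and the biggest filled-orbital lobe on the methylene carbon C4, but was probably mistaken about the lobe, which in a simple nitrile ylide is usually placed on the nitrile carbon C1. It judged C1 to be the electrophilic end of the dipole, probably wrongly, as that carbon is usually the nucleophilic end. It reasoned that neither the methyl group nor the aryl ring was a strong acceptor. The forecaster concluded that the filled orbital of the dipole would feed the empty orbital of the alkyne. The forecaster argued that the aryl ring would make C7 the electrophilic end of the alkyne, which is probably mistaken, as a conjugated ring usually puts the bigger empty-orbital lobe on the far carbon, C8. From the forecaster's premises one would expect C4 to reach C7 with the shorter contact, and C1-C8 should stay the longer of the two at the saddle point. The forecaster reasoned that a reactive dipole meeting an unactivated alkyne should set the height of the barrier. It also expected a strongly exothermic step. It reasoned that such a step should put the transition state early, with both forming bonds still long.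

Now the computed saddle point, which has a single imaginary frequency of 404i cm-1. Start at the nitrile end of the dipole. The optimised structure has C1-C8 at 2.35 Å at the transition state. The forecast of 2.60 Å for C1-C8 came out 0.25 Å too long. The methylene end comes next. There the structure has C4-C7 at 2.51 Å. The forecast of 2.25 Å for C4-C7 came out 0.26 Å too short. Set side by side, C1-C8 at the transition state, 2.35 Å, is shorter than C4-C7, 2.51 Å. For scale, the finished ring has C1-C8 at 1.47 Å at the product end of the path and C4-C7 at 1.51 Å.

A look at the electrons comes next. Bond orders are Wiberg bond orders in the IAO basis and charges are IAO charges, at B3LYP-D3(BJ)/def2-SVP. The two new contacts carry a bond order of 0.25 for C1-C8 at the transition state and a bond order of 0.19 for C4-C7. The alkyne link and the link from N2 to C4 stand at a bond order of 2.49 for C8-C7 and a bond order of 1.50 for N2-C4. C1-C8 has made 22% of its change in bond order, and C4-C7 has made 18% of its change in bond order. The two forming bonds have made 20% of their change in bond order on average. The same structure has a synchronicity of 0.90 at the transition state. C1-C8 and C4-C7 are about equally far along at the transition state. The path has a single stage. On where the structure sits along that path, the blind forecast that the transition state would be early holds: the saddle point is early.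

Charge between the two molecules is a practical thing to check. Partner A has given up 0.11 e of charge at the transition state, and partner B has taken up 0.11 e of charge at the transition state. The atoms at the bond ends can be read one at a time. For C1 the calculation has -0.22 e on C1 at the reactant end of the path and -0.12 e on C1 at the transition state. For C4 the pair is -0.28 e on C4 at the reactant end of the path and -0.21 e on C4 at the transition state. The alkyne carbon C8 has -0.03 e on C8 at the reactant end of the path and -0.03 e on C8 at the transition state. Its neighbour C7 has -0.08 e on C7 at the reactant end of the path and -0.10 e on C7 at the transition state. On the orbital side, partner A has the HOMO of partner A at -5.8 eV at B3LYP-D3(BJ)/def2-SVP and the LUMO of partner A at -0.5 eV at B3LYP-D3(BJ)/def2-SVP. Partner B has the HOMO of partner B at -5.8 eV at B3LYP-D3(BJ)/def2-SVP and the LUMO of partner B at -0.8 eV at B3LYP-D3(BJ)/def2-SVP. For anyone who reads frontier orbitals, the gap from the HOMO of partner A to the LUMO of partner B at B3LYP-D3(BJ)/def2-SVP, 5.0 eV, is smaller than the gap from the HOMO of partner B to the LUMO of partner A at B3LYP-D3(BJ)/def2-SVP, 5.3 eV.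

That leaves the energies, which a synthetic chemist asks about before anything else. Energies are given in electronic energy with zero-point energy at ωB97M-V/def2-TZVP//B3LYP-D3(BJ)/def2-SVP in the gas phase, unless something else is named, and a barrier is counted from the separated molecules. The overall step comes with a reaction energy in electronic energy with zero-point energy between the separate, relaxed molecules of the two sides at ωB97M-V/def2-TZVP//B3LYP-D3(BJ)/def2-SVP in the gas phase that comes to -87.3 kcal/mol. The cost of the climb can be split into what each partner pays to bend into shape and what the two get back from each other. The electronic distortion energy of partner B at B3LYP-D3(BJ)/def2-SVP in the gas phase, 8.7 kcal/mol, is smaller than that of partner A, 10.7 kcal/mol. The 10.7 kcal/mol of electronic energy to distort partner A, the 8.7 kcal/mol of electronic energy to distort partner B and the electronic interaction energy of -12.0 kcal/mol between them add up to the barrier of 7.4 kcal/mol in electronic energy above the separated molecules at B3LYP-D3(BJ)/def2-SVP in the gas phase.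

Going from the gas phase to the SMD (solvation model based on density) continuum model of toluene at B3LYP-D3(BJ)/def2-SVP, in electronic energy, raises the barrier, counted from the separated molecules, by 1.9 kcal/mol. Going from the gas phase to the SMD (solvation model based on density) continuum model of acetonitrile at B3LYP-D3(BJ)/def2-SVP, in electronic energy, raises the barrier, counted from the separated molecules, by 2.9 kcal/mol.

The final question is how the gas-phase barrier depends on the method. Keeping the structures of the saddle point and of the minima on both sides as B3LYP-D3(BJ)/def2-SVP gave them, the barrier in electronic energy with zero-point energy above the separated molecules in the gas phase is 8.6 kcal/mol at B3LYP-D3(BJ)/def2-SVP, 12.1 kcal/mol at M06-2X/def2-TZVP, 9.1 kcal/mol at PBE0-D3(BJ)/def2-TZVP, 13.2 kcal/mol at ωB97X-D/def2-TZVP and 11.3 kcal/mol at ωB97M-V/def2-TZVP. The blind forecast of 12.0 kcal/mol for the barrier in electronic energy with zero-point energy above the separated molecules at ωB97M-V/def2-TZVP//B3LYP-D3(BJ)/def2-SVP in the gas phase came out 0.7 kcal/mol too high, which counts as a hit.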